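Question: in `N#Cc1ccc([N+:7](=[CH2:9])[CH-:4]/[CH:3]=[CH:5]\[CH3:6])cc1>>N#Cc1ccc([N:7]([CH3:9])/[CH:4]=[CH:3]\[CH:5]=[CH2:6])cc1`, which bonds are made and broken, what is each molecule, and what sits at the reacting atoms?

The bond H6-C9 has to form and the bond H6-C6 has to break, as H6 passes from C6 to C9. As drawn, from left to right, this step is a [1,6] shift of hydrogen from a methyl group, cis to the dipole on the far carbon of the vinyl group, to the methylene end of a vinyl azomethine ylide, giving an N-methyl-1-aminodiene.

The reactant carries two formal charges and is neutral overall. N7 bears the positive charge and is doubly bonded to C9, a methylene carbon with two hydrogens. C4 is attached to N7, carries one hydrogen and bears the negative charge. N7 also carries a para-cyanophenyl ring. C4 is joined to C3, C3 is doubly bonded to C5, and C5 carries the methyl carbon C6, which is drawn cis to C4 and has three hydrogens, H6 among them.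

The product has no formal charges. N7-C9 drops to a single bond, and C9, now holding the former H6, is a methyl group with three hydrogens on a neutral nitrogen. C3-C4 rises to a double bond, with the amino nitrogen on C4. C5-C3 drops to a single bond. C6-C5 rises to a double bond, and C6 is a terminal methylene carbon with two hydrogens.

By reaction energy is meant the difference between the reactant and the product, each at its lowest located minimum; one set of geometries, optimised at B3LYP-D3(BJ)/def2-SVP, serves both levels; electronic energies in the gas phase are used throughout. From B3LYP-D3(BJ)/def2-SVP to ωB97M-V/def2-TZVP this step's reaction energy goes from -28.1 kcal/mol to -32.2 kcal/mol, a shift of -4.1 kcal/mol. For this class (127 counted steps), shifts run from -5.7 kcal/mol to -3.3 kcal/mol in eight cases of ten, with a median of -4.5 kcal/mol; this step, one of those counted, lies inside that span. For a further step in this class, the reaction energy at ωB97M-V/def2-TZVP is estimated as the one at B3LYP-D3(BJ)/def2-SVP less 4.5 kcal/mol; 1.2 kcal/mol is the margin, that span's farthest reach from its median; such a margin covers the move from one level to the other and says nothing of the error left at the second. On this step: -28.1 kcal/mol less 4.5 kcal/mol gives -32.6 kcal/mol; the value computed at ωB97M-V/def2-TZVP is -32.2 kcal/mol; the two values lie 0.4 kcal/mol apart, inside the margin; if the 4.5 kcal/mol is left out, the gap comes to 4.1 kcal/mol.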